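`c1ccc([CH:8]=[N+:2]=[N-:5])cc1.NC(=O)[CH:6]=[CH2:7]`

Two new bonds have to be made here: C8-C7 forms and N5-C6 forms. No bond is broken outright. The partners are the diazo compound `c1ccc([CH:8]=[N+:2]=[N-:5])cc1` and the acrylamide `NC(=O)[CH:6]=[CH2:7]`, and what comes out is `NC(=O)[C@@H:6]1[N:5]=[N:2][C@@H:8](c2ccccc2)[CH2:7]1`. Reading the labels, C8 is the carbon that bears the phenyl group, N2 is the middle nitrogen with the formal positive charge, and N5 is the end nitrogen with the formal negative charge. In the alkene, C6 bears the amide group and C7 is the methylene end. As drawn, C8-N2 drops to a single bond and C7-C6 drops to a single bond, while N5 and N2 are drawn double on both sides. The product is a five-membered ring holding the phenyl group and the amide group on its two carbons next to nitrogen.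

At the saddle point the reacting atoms C8, N2, N5, C6 and C7 form a ring of five atoms, and the amide carbonyl group is s-cis to the reacting double bond beside it. That saddle point and the minima on both sides were optimised at B3LYP-D3(BJ)/def2-SVP in the gas phase; every other level is a single point on those geometries.

What I want to learn as a bench chemist is plain. How high is the barrier at the geometry's own level? What number does each of the other levels put on the same step? By how much does each one differ from the starting level?

A word on bookkeeping comes before any energy: barriers are counted from the separated molecules; unless something else is named they are given in electronic energy, in the gas phase, at B3LYP-D3(BJ)/def2-SVP. For the step as optimised, the result is a barrier in electronic energy above the separated molecules at B3LYP-D3(BJ)/def2-SVP in the gas phase that comes to 6.6 kcal/mol. Keeping the name of the method and changing the basis set, I find a barrier in electronic energy above the separated molecules at B3LYP-D3(BJ)/6-31G(d)//B3LYP-D3(BJ)/def2-SVP in the gas phase that comes to 4.9 kcal/mol. Next in that line stands a barrier in electronic energy above the separated molecules at B3LYP-D3(BJ)/def2-TZVP//B3LYP-D3(BJ)/def2-SVP in the gas phase that comes to 8.6 kcal/mol. Turning to the next method, on the same geometries, I read a barrier in electronic energy above the separated molecules at PBE0-D3(BJ)/def2-SVP//B3LYP-D3(BJ)/def2-SVP in the gas phase that comes to 5.6 kcal/mol. Then there is a barrier in electronic energy above the separated molecules at ωB97M-V/def2-TZVP//B3LYP-D3(BJ)/def2-SVP in the gas phase that comes to 9.6 kcal/mol. The remaining level delivers a barrier in electronic energy above the separated molecules at ωB97X-D/6-311+G(d,p)//B3LYP-D3(BJ)/def2-SVP in the gas phase that comes to 9.6 kcal/mol.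

How does the ring closure pay back? The computed answer at the starting level is a reaction energy of -31.3 kcal/mol in electronic energy between the separate, relaxed molecules of the two sides at B3LYP-D3(BJ)/def2-SVP in the gas phase. The remaining level of the list has a reaction energy of -37.5 kcal/mol in electronic energy between the separate, relaxed molecules of the two sides at ωB97X-D/6-311+G(d,p)//B3LYP-D3(BJ)/def2-SVP in the gas phase.

Now the shifts, in the same order of levels. Going from B3LYP-D3(BJ)/def2-SVP to B3LYP-D3(BJ)/6-31G(d)//B3LYP-D3(BJ)/def2-SVP, in electronic energy in the gas phase, lowers the barrier, counted from the separated molecules, by 1.7 kcal/mol. Going from B3LYP-D3(BJ)/def2-SVP to B3LYP-D3(BJ)/def2-TZVP//B3LYP-D3(BJ)/def2-SVP, in electronic energy in the gas phase, raises the barrier, counted from the separated molecules, by 2.0 kcal/mol. Going from B3LYP-D3(BJ)/def2-SVP to PBE0-D3(BJ)/def2-SVP//B3LYP-D3(BJ)/def2-SVP, in electronic energy in the gas phase, moves the barrier, counted from the separated molecules, by 1.0 kcal/mol, which counts as about the same. Going from B3LYP-D3(BJ)/def2-SVP to ωB97M-V/def2-TZVP//B3LYP-D3(BJ)/def2-SVP, in electronic energy in the gas phase, raises the barrier, counted from the separated molecules, by 3.0 kcal/mol. Going from B3LYP-D3(BJ)/def2-SVP to ωB97X-D/6-311+G(d,p)//B3LYP-D3(BJ)/def2-SVP, in electronic energy in the gas phase, raises the barrier, counted from the separated molecules, by 3.0 kcal/mol.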